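What could the forecaster see? The structures, the bonds that change, the level and the medium. What could it not see? A single number of the calculation. I start from the same place, with the drawing alone. The reaction as drawn is `C[N:1](C)C.C1C[C@@H:8]([Br:3])[CH2:2]C1>>C[NH+:1](C)C.[Br-:3].C1C[CH:8]=[CH:2]C1`.

As drawn, from left to right, this step is an E2 elimination from an alkyl halide with an amine as the base.

Partner A is `C[N:1](C)C`, which bears N1, and partner B is `[Br:3][CH:8]1CCC[CH2:2]1`, which bears C2, Br3, H2 and C8.

I go through the drawing atom by atom. Partner A is a nitrogen with three methyl groups. Partner B is a ring of five carbons. Br3 is bonded to C8. C2 is the ring neighbour of C8, and it carries H2. Now the bonds. N1-H2 forms. H2-C2 breaks. C8-Br3 breaks. C2-C8 rises to a double bond. On the right of the drawing, N1 bears a formal positive charge and Br3 stands alone as bromide. The ring stays a ring of five, now with one double bond.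

So what would a mind make of this with no numbers? The forecaster judged the amine a weak base. It reasoned that a hydrogen on a plain secondary ring carbon should be slow to leave. The forecaster expected the proton transfer to trail the loss of bromine. The forecaster thought that bromide would be a good leaving group. It argued that the polar medium should help the separating charges. The carbon-bromine bond should then be drawn out a good way at the saddle point, with the new nitrogen-hydrogen bond still fairly long. The forecaster reasoned that the three methyl groups would add some cost to the approach of the base. That cost should push the barrier up. The forecaster guessed one value for the barrier and one length each for C8-Br3 and N1-H2. It reasoned that both bond changes would be well under way at the saddle point. It concluded that the transition state would be central.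

Now I turn to the calculation, and I take the energy of the step before anything else.

What follows is electronic energy at ωB97M-V/def2-TZVP on geometries from B3LYP-D3(BJ)/ma-def2-SVP (with p functions on hydrogen) in a conductor-like polarizable continuum model of acetonitrile wherever nothing else is named, with each barrier counted from the complex of the two partners; the geometries were optimised in that medium too.

How high is the climb? The calculation puts it at a barrier of 21.3 kcal/mol in electronic energy above the complex of the two partners at ωB97M-V/def2-TZVP//B3LYP-D3(BJ)/ma-def2-SVP (with p functions on hydrogen) in a conductor-like polarizable continuum model of acetonitrile. The blind forecast of 25.0 kcal/mol for the barrier in electronic energy above the complex of the two partners at ωB97M-V/def2-TZVP//B3LYP-D3(BJ)/ma-def2-SVP (with p functions on hydrogen) in a conductor-like polarizable continuum model of acetonitrile was 3.7 kcal/mol too high.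

And the far end of the path? There I find a reaction energy in electronic energy between the minima at the two ends of the path at ωB97M-V/def2-TZVP//B3LYP-D3(BJ)/ma-def2-SVP (with p functions on hydrogen) in a conductor-like polarizable continuum model of acetonitrile that comes to -12.1 kcal/mol.

Next, the geometry at the top. The transition state is anti: at the saddle point, H2 and Br3 lie on opposite sides of C2-C8.

I take the leaving group now. The computed path opens with C8-Br3 measuring 2.03 Å at the reactant end of the path, and the saddle point has C8-Br3 measuring 2.71 Å at the transition state. The forecast of 2.55 Å for C8-Br3 was 0.16 Å too short.

On to the bond that the base makes. The finished bond has N1-H2 measuring 1.04 Å at the product end of the path. On the way there, the optimised saddle point has N1-H2 measuring 1.63 Å at the transition state. The forecast of 1.35 Å for N1-H2 was 0.28 Å too short.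

The bond that gives up the proton remains. Here the calculation has H2-C2 measuring 1.10 Å at the reactant end of the path, and then H2-C2 measuring 1.22 Å at the transition state.

How far has each bond come? I need a measure for that. By bond order is meant the Wiberg bond order in the IAO basis, by charge the IAO charge, at B3LYP-D3(BJ)/ma-def2-SVP (with p functions on hydrogen). At the saddle point I have N1-H2 with a bond order of 0.22 at the transition state, H2-C2 with a bond order of 0.62 and C8-Br3 with a bond order of 0.31. The ring bond stands beside them, with C2-C8 with a bond order of 1.29.

What about the charge? Br3 carries -0.20 e on Br3 at the reactant end of the path, and then -0.75 e on Br3 at the transition state. N1 carries -0.25 e on N1 at the reactant end of the path, and then -0.15 e on N1 at the transition state. Between the two molecules, partner A has given up 0.25 e of charge at the transition state, and partner B has taken up 0.25 e of charge at the transition state.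

Last comes the look of the path as a whole. The path runs in one stage. N1-H2 has covered 26% of the way to its product bond order at the transition state. H2-C2 has covered 34% of the way to its product bond order. C8-Br3 has covered 66% of the way to its product bond order. Along the path H2-C2 and N1-H2 change together. Along the path H2-C2 lags behind C8-Br3. The three forming and breaking bonds have made 42% of their change in bond order on average at the transition state. The blind forecast that the transition state would be central holds: the saddle point is central.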